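Which bonds change when a fluorinated ketene meets butanal, and how high is the barrier of that step?

The ketene `O=[C:1]=[CH:3]F` has a fluorine and a hydrogen on C3. C3 is doubly bonded to C1, and C1 also carries a doubly bonded oxygen that bears no label. This molecule has two carbon atoms. The aldehyde `CCC[CH:7]=[O:2]` has a propyl chain and a hydrogen on C7, and C7 is doubly bonded to O2. This molecule has four carbon atoms. The product drawn is `CCC[C@@H:7]1[C@H:3](F)[C:1](=O)[O:2]1`.

As drawn, from left to right, this step is a [2+2] cycloaddition of a ketene with a carbonyl compound to a beta-lactone.

Two bonds form, and each of them joins the ketene to the aldehyde. C3-C7 forms between the ketene carbon that holds the fluorine and the aldehyde carbon. C1-O2 forms between the ketene carbon that holds the unlabelled oxygen and the aldehyde oxygen. Two bonds of the starting molecules change as well: C3-C1 drops to a single bond, and C7-O2 drops to a single bond. No bond is drawn as breaking, and no atom leaves, so all six carbon atoms and both oxygen atoms of the two molecules stand in the product.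

New in the product is a four-membered ring of O2, C1, C3 and C7. C1 now bears O2 and its carbonyl oxygen, which makes the ring a lactone. C3 now bears C7 beside its fluorine and hydrogen. C7 and C3 are both stereocentres, and the drawing gives one configuration at each.

Both barriers count from the separated molecules, at B3LYP-D3(BJ)/def2-SVP in the gas phase, with geometries and harmonic frequencies of that level; in this class two molecules meet at the saddle point.

The energy that vibrations keep at absolute zero, the zero-point energy, differs between starting point and saddle point: that difference is added.

A correction of +1.7 kcal/mol leads from 8.8 kcal/mol in electronic energy to 10.5 kcal/mol with zero-point energy.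

380 reactions of the class are counted: their median correction is +1.6 kcal/mol, and four of five run from +1.2 kcal/mol to +1.9 kcal/mol.

A margin of 0.4 kcal/mol around the electronic barrier plus 1.6 kcal/mol took in at least four in five of these reactions: keep it for a further reaction.

This reaction's own sum, 10.4 kcal/mol, misses the computed 10.5 kcal/mol by 0.1 kcal/mol: inside the margin.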